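The forecaster pictured two hydrogen atoms handed over at once from one molecule to the other around a ring of partial bonds. What do the drawn structures themselves allow one to say? The reactants are `C/C=[CH:2]\[CH3:5]` and `C[C:8]#[CH:9]`, and the products are `CC=[C:2]=[CH2:5]` and `C[CH:8]=[CH2:9]`. C2-H2 breaks and C5-H5 breaks in the butene. C8-H2 forms and C9-H5 forms on the alkyne carbons. C5-C2 rises to a double bond. C8-C9 drops to a double bond. The six reacting atoms C2, H2, C8, C9, H5 and C5 close a ring at the transition state.

What has to be known to guess the height of the barrier? The forecaster reasoned that giving up a hydrogen from a double-bond carbon would be costly. It reasoned that the alkyne would have to bend to take up its two hydrogens. The forecaster held that a double transfer through a ring of partly made and partly broken bonds should carry a high barrier of its own, even where the two sides would differ by a small amount of energy. The methyl groups were expected to change this picture only slightly.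

What has to be known to guess the look of the transition state? The forecaster argued that what the alkyne releases and what the butene has to pay should largely cancel. From that balance it expected a central transition state. H5 was expected to sit roughly in the middle between C5 and C9, and the breaking bond was guessed to be slightly the shorter of the two.

Which geometry does the calculation give? At the saddle point it finds C8-H2 at 1.42 Å and C9-H5 at 1.32 Å and C2-H2 at 1.28 Å and C5-H5 at 1.43 Å at the transition state. For the two breaking bonds, C5-H5 at the transition state, 1.43 Å, is longer than C2-H2, 1.28 Å. For the two forming bonds, C8-H2 at the transition state, 1.42 Å, is longer than C9-H5, 1.32 Å.

A length alone leaves open how far a bond has changed, and a second yardstick is needed. Here charges are IAO charges and bond orders are Wiberg bond orders in the IAO basis, at B3LYP-D3(BJ)/def2-SVP on the data set's geometries. On the transfer of H5: C5-H5 stands at 56% of its change in bond order at the transition state, and C9-H5 stands at 54% of its change in bond order. On the transfer of H2: C2-H2 stands at 43% of its change in bond order, and C8-H2 stands at 41% of its change in bond order. Over the whole ring, on average the four forming and breaking bonds stand at 49% of their change in bond order. The two carbon-carbon bonds of the ring show a C5-C2 bond order of 1.33 and a C8-C9 bond order of 2.28.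

How high does the saddle point stand? A convention comes before any answer: what follows is electronic energy at B3LYP-D3/TZVP in the gas phase wherever nothing else is named, with each barrier counted from the separate reactants, each as the data set optimised it on its own. The energies are the RGD1 data set's own, at B3LYP-D3/TZVP; the set assigned the saddle point to this reaction with a trained classifier and reports no path followed from it at a DFT level; bond orders and charges are ours, at B3LYP-D3(BJ)/def2-SVP on the data set's geometries. The calculation gives a barrier of 53.0 kcal/mol in electronic energy at B3LYP-D3/TZVP in the gas phase (above the separate reactants, each as the data set optimised it on its own). Between the two sides it gives a reaction energy of -2.2 kcal/mol in electronic energy at B3LYP-D3/TZVP in the gas phase (between the molecules of the two sides, each as the data set optimised it on its own). For the way back it gives a 55.1 kcal/mol reverse barrier in electronic energy at B3LYP-D3/TZVP in the gas phase (above the separate products, each as the data set optimised it on its own).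

Now the guesses, one at a time. On the height: the blind forecast of 55.0 kcal/mol for the barrier in electronic energy at B3LYP-D3/TZVP in the gas phase (above the separate reactants, each as the data set optimised it on its own) came out 2.0 kcal/mol too high, which counts as a hit. On the place of the saddle point between the two sides: the blind forecast that the transition state would be central holds: the transition state is central. On the forming bond of H5: the blind forecast of 1.42 Å for C9-H5 at the transition state came out 0.10 Å too long, which counts as a hit. On the breaking bond of H5: the forecast of 1.38 Å for C5-H5 came out 0.05 Å too short, which counts as a hit. But the guess that the breaking bond would be the shorter of the two does not hold: C5-H5 is longer than C9-H5.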